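On seeing `C[C@@H:4]1[C@H](O)C[C@@H:5]1[OH:3]` and its product `C[CH2:4][C@H](O)C[CH:5]=[O:3]`, the forecaster thought of a cramped hydrogen shift across four centres. The drawn structures say this much to anyone: the reactant is a four-membered carbon ring, O3 sits on C5 and carries H3, and C4 is the ring neighbour of C5 that bears the methyl group. With labels the step is `C[C@@H:4]1[C@H](O)C[C@@H:5]1[OH:3]>>C[CH2:4][C@H](O)C[CH:5]=[O:3]`. C4-C5 breaks, O3-H3 breaks, C4-H3 forms, and C5-O3 rises to a double bond, so the ring opens to a chain that ends in an aldehyde.

What would one need to know to name a barrier from that alone? The forecaster reasoned that H3 would have to be shared between two atoms that are both bonded to C5. It expected the angle at the bridging hydrogen to be bent away from a straight line, and it expected that to make the shift costly. Against this, the forecaster argued that opening the small ring should soften the climb somewhat. The guessed barrier was the balance of these two thoughts as the forecaster pictured it.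

And the geometry at the top? The forecaster expected C4-C5 to be stretched while still partly intact. It expected the new contact between C4 and H3 to be long still. On the position of the saddle point, the forecaster reasoned that a favourable reaction energy should pull it toward the reactant, while the ring geometry should push it the other way. It concluded that the two pulls would leave the transition state in the middle.

Now to what can be checked. The reacting atoms O3, H3, C4 and C5 form a ring of four atoms at the transition state, and the path runs in one stage. How long is the carbon-carbon bond to begin with? The optimised reactant has C4-C5 at 1.56 Å at the reactant end of the path. How long is it at the top? There the calculation finds C4-C5 at 1.94 Å at the transition state. The forecast of 2.10 Å for C4-C5 was 0.16 Å too long.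

The next thing to know is where H3 stands. It starts with O3-H3 at 0.97 Å at the reactant end of the path. The saddle point shows O3-H3 at 1.32 Å at the transition state and C4-H3 at 1.48 Å. For the distance to carbon, the forecast of 1.45 Å for C4-H3 was 0.03 Å too short, which counts as a hit. At the end of the path the finished bond is C4-H3 at 1.10 Å at the product end of the path.

Lengths alone leave open how much bonding each contact carries, and for that a convention is needed: the charges are IAO charges and the bond orders are of Wiberg's kind, in the IAO basis, at B3LYP-D3(BJ)/def2-SVP. In these terms O3-H3 has covered 70% of the way to its product bond order at the transition state, and C4-C5 has covered 50% of the way to its product bond order. For the third bond, C4-H3 has covered 23% of the way to its product bond order. The computed structure also has a bond order of 1.09 for C5-O3. What do the atoms carry meanwhile? C4 goes from a charge of -0.14 e on C4 at the reactant end of the path to a charge of -0.24 e on C4 at the transition state. O3 goes from a charge of -0.53 e on O3 at the reactant end of the path to a charge of -0.64 e on O3 at the transition state.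

Where on the path does that put the saddle point? Over the set, the three forming and breaking bonds have made 48% of their change in bond order on average, with a synchronicity of 0.74 at the transition state. As to its place, the blind forecast that the transition state would be central holds: this is a central transition state.

What remains is the height, and an energy needs its terms stated: what follows is electronic energy at ωB97M-V/def2-TZVP on geometries from B3LYP-D3(BJ)/def2-SVP in the gas phase wherever nothing else is named, with each barrier counted from the minimum at the reactant end of the path. What does the ring opening return overall? The two ends of the path are separated by a -13.6 kcal/mol reaction energy in electronic energy between the minima at the two ends of the path at ωB97M-V/def2-TZVP//B3LYP-D3(BJ)/def2-SVP in the gas phase. How much must be paid to get there? The climb comes out as a 77.4 kcal/mol barrier in electronic energy above the minimum at the reactant end of the path at ωB97M-V/def2-TZVP//B3LYP-D3(BJ)/def2-SVP in the gas phase. The blind forecast of 60.0 kcal/mol for the barrier in electronic energy above the minimum at the reactant end of the path at ωB97M-V/def2-TZVP//B3LYP-D3(BJ)/def2-SVP in the gas phase was 17.4 kcal/mol too low.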